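On seeing `C[O-:4].C#C[CH2:3][N+:1](C)(C)C>>C#C[CH2:3][O:4]C.C[N:1](C)C`, the forecaster thought of an oxygen anion attacking the methylene carbon C3 to displace a neutral amine.

The step drawn here, read from left to right, is a bimolecular nucleophilic substitution at an onium salt by an anion.

Partner A is `C[O-:4]`, which bears O4, and partner B is `C#C[CH2:3][N+:1](C)(C)C`, which bears N1 and C3. The drawn structures settle what has to change. O4 carries a methyl group and a formal negative charge. N1 carries three methyl groups and a formal positive charge, and its fourth bond goes to C3. C3 is a methylene carbon joined on its other side to the carbon-carbon triple bond. The O4-C3 bond forms and the C3-N1 bond breaks, and two neutral molecules stand on the right of the arrow.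

How high should the barrier be? The forecaster reasoned that charge would be annihilated as a neutral amine left a cationic centre. It argued that the adjacent triple bond could accept electron density at the transition state. It thought the anion a very strong nucleophile. It judged the amine a mediocre leaving group. From that balance the forecaster inferred a figure for the barrier above the complex.

Where along the path should the transition state lie, and what should the two bonds look like there? The forecaster reasoned that a strongly exergonic step should have an early transition state. It expected C3-N1 to be modestly stretched and O4-C3 to be still long.

What sort of path does the calculation trace? For all that comes next, here the level is ωB97M-V/def2-TZVP//B3LYP-D3(BJ)/ma-def2-SVP (with p functions on hydrogen) in a conductor-like polarizable continuum model of acetonitrile, energies are told in free energy (low modes after Grimme, 1 atm) and a barrier is measured from the complex of the two partners, save where something else is named; the geometries were optimised in that medium too. The path runs in one stage. Its saddle point has a single imaginary frequency of 538i cm-1 and an angle O4-C3-N1 of 168° at the transition state. In that mode, O4-C3 makes up 48% of the stretching of the two forming and breaking bonds in the imaginary mode, and C3-N1 makes up 52% of the stretching of the two forming and breaking bonds in the imaginary mode.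

What separates the two ends of the step? In the calculation the step comes with a reaction energy of -23.8 kcal/mol in free energy (low modes after Grimme, 1 atm) between the minima at the two ends of the path at ωB97M-V/def2-TZVP//B3LYP-D3(BJ)/ma-def2-SVP (with p functions on hydrogen) in a conductor-like polarizable continuum model of acetonitrile.

What climb stands on the way there? The computed profile has a 21.5 kcal/mol barrier in free energy (low modes after Grimme, 1 atm) above the complex of the two partners at ωB97M-V/def2-TZVP//B3LYP-D3(BJ)/ma-def2-SVP (with p functions on hydrogen) in a conductor-like polarizable continuum model of acetonitrile. The blind forecast of 14.0 kcal/mol for the barrier in free energy (low modes after Grimme, 1 atm) above the complex of the two partners at ωB97M-V/def2-TZVP//B3LYP-D3(BJ)/ma-def2-SVP (with p functions on hydrogen) in a conductor-like polarizable continuum model of acetonitrile proved 7.5 kcal/mol too low.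

What do the two bonds look like at the top of that climb? Take the forming bond first: the optimised structures have O4-C3 at 1.42 Å at the product end of the path and O4-C3 at 2.10 Å at the transition state. The forecast of 2.25 Å for O4-C3 proved 0.15 Å too long, which counts as a hit.

The breaking bond is next. Here the optimised structures have C3-N1 at 1.52 Å at the reactant end of the path and C3-N1 at 1.96 Å at the transition state. The forecast of 2.02 Å for C3-N1 proved 0.06 Å too long, which counts as a hit.

Where has the charge gone by the saddle point? Bond orders are Wiberg bond orders in the IAO basis and charges are IAO charges, at B3LYP-D3(BJ)/ma-def2-SVP (with p functions on hydrogen). The oxygen shows a charge of -0.90 e on O4 at the reactant end of the path and a charge of -0.76 e on O4 at the transition state. The methylene carbon shows a charge of -0.19 e on C3 at the reactant end of the path and a charge of -0.08 e on C3 at the transition state. The nitrogen shows a charge of 0.09 e on N1 at the reactant end of the path and a charge of -0.06 e on N1 at the transition state. Counted over whole molecules, partner A has given up 0.32 e of charge at the transition state, and partner B has taken up 0.32 e of charge at the transition state.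

The last question is the place of the saddle point on the path. The two bonds carry an O4-C3 bond order of 0.31 at the transition state and a C3-N1 bond order of 0.48. O4-C3 stands at 28% of its change in bond order, and C3-N1 stands at 47% of its change in bond order. On average the two forming and breaking bonds stand at 38% of their change in bond order. The step has a synchronicity of 0.75 at the transition state. The blind forecast that the transition state would be early holds: the transition state is early.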